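`Cl[c:6]1o[cH:9][cH:4][cH:8]1.C=CC(=O)[CH:7]=[CH2:1]`

Student: when someone quotes the barrier of this cycloaddition, which number do they mean?

Tutor: Start with the ring of six atoms in which the bonds change: C6, C8, C4 and C9 from the chlorofuran `Clc1ccco1`, and C7 and C1 from one vinyl group of the dienone `C=CC(=O)C=C`. With labels the step is `Cl[c:6]1o[cH:9][cH:4][cH:8]1.C=CC(=O)[CH:7]=[CH2:1]>>C=CC(=O)[C@@H:7]1[C@H:9]2O[C@:6](Cl)([CH:8]=[CH:4]2)[CH2:1]1`. C6 carries the chlorine and C7 carries the carbonyl group. C6-C1 forms and C9-C7 forms. Inside the furan, C8-C4 rises to a double bond, while C6-C8 drops to a single bond and C4-C9 drops to a single bond. C1-C7 drops to a single bond as well. The saddle point has the endo shape, with the enone s-cis, and the product is the oxygen-bridged bicycle `C=CC(=O)[C@H]1C[C@@]2(Cl)C=C[C@@H]1O2`.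

There is one saddle point. How high does it lie, and how does the answer depend on the kind of energy we quote? A convention comes before any value: energies are given in electronic energy at ωB97M-V/def2-TZVP//B3LYP-D3(BJ)/def2-SVP in the gas phase, unless something else is named, and a barrier is counted from the separated molecules.

In that convention the calculation finds a barrier in electronic energy above the separated molecules at ωB97M-V/def2-TZVP//B3LYP-D3(BJ)/def2-SVP in the gas phase that comes to 15.5 kcal/mol. That is the bare starting value. What does zero-point energy do to it? Here going from electronic energy to electronic energy with zero-point energy at B3LYP-D3(BJ)/def2-SVP in the gas phase raises the barrier, counted from the separated molecules, by 1.2 kcal/mol, and the result is a barrier in electronic energy with zero-point energy above the separated molecules at ωB97M-V/def2-TZVP//B3LYP-D3(BJ)/def2-SVP in the gas phase that comes to 16.7 kcal/mol. Next the thermal terms: going from electronic energy to enthalpy at B3LYP-D3(BJ)/def2-SVP in the gas phase moves the barrier, counted from the separated molecules, by 0.5 kcal/mol, which counts as about the same. The enthalpy version is a barrier in enthalpy above the separated molecules at ωB97M-V/def2-TZVP//B3LYP-D3(BJ)/def2-SVP in the gas phase that comes to 16.1 kcal/mol.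

Now the step to free energy, where two molecules become one species. According to the frequencies, going from electronic energy to free energy (harmonic, 1 atm) at B3LYP-D3(BJ)/def2-SVP in the gas phase raises the barrier, counted from the separated molecules, by 14.0 kcal/mol. The computed result is a barrier in free energy (harmonic, 1 atm) above the separated molecules at ωB97M-V/def2-TZVP//B3LYP-D3(BJ)/def2-SVP in the gas phase that comes to 29.6 kcal/mol.

Two choices remain within the free energy. One is how the low vibrational modes are treated. With the alternative treatment the saddle point stands at a barrier in free energy (low modes after Grimme, 1 atm) above the separated molecules at ωB97M-V/def2-TZVP//B3LYP-D3(BJ)/def2-SVP in the gas phase that comes to 30.1 kcal/mol. The other is the standard state. The standard state of a free energy for dissolved species is a concentration of one mole per litre for every species, in place of the pressure of one atmosphere used for a gas. With the harmonic modes and this reference one obtains a barrier in free energy (harmonic, 1 M) above the separated molecules at ωB97M-V/def2-TZVP//B3LYP-D3(BJ)/def2-SVP in the gas phase that comes to 27.7 kcal/mol. With both choices made, the same saddle point has a barrier in free energy (low modes after Grimme, 1 M) above the separated molecules at ωB97M-V/def2-TZVP//B3LYP-D3(BJ)/def2-SVP in the gas phase that comes to 28.2 kcal/mol.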